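`FC(F)[C:2]#[N+:3][S-:8].CO[C:9]1=[CH:5]CCCC1=O`

What stays the same? Both reactions use one partner, `CO[C:9]1=[CH:5]CCCC1=O`, a ring of six carbons that carries a methoxy group and a ketone. Its double bond runs between C5 and C9, and the methoxy group stands on C9. The other partner keeps one chain in both reactions: C2 triply bonded to N3, N3 bonded to S8, with a formal positive charge on N3 and a formal negative charge on S8. In both reactions C2-C5 and S8-C9 form, C5-C9 drops to a single bond, and C2-N3 goes from triple to double as drawn. The new ring holds C2, N3, S8, C9 and C5.

One group differs, the group on C2: difluoromethyl in `FC(F)[C:2]#[N+:3][S-:8]`, methyl in `CC#[N+][S-]`. It sits directly on an atom that gains a bond. What has to be known? How high is each barrier, how far have the new bonds come at the transition state, and where does the charge sit?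

For the energies, the level is ωB97M-V/def2-TZVP//B3LYP-D3(BJ)/def2-SVP in the gas phase and the energies are given in electronic energy, unless something else is named; a barrier is counted from the separated molecules. Does the group on C2 touch the barrier at all? The calculation finds that from the difluoromethyl member to the methyl member the barrier in electronic energy above the separated molecules at ωB97M-V/def2-TZVP//B3LYP-D3(BJ)/def2-SVP in the gas phase goes up by 4.8 kcal/mol, from 1.8 kcal/mol to 6.6 kcal/mol.

Now the transition states, and what has to be settled there. For the quantities that describe them, the bond orders are of Wiberg's kind, in the IAO basis and the charges are IAO charges, at B3LYP-D3(BJ)/def2-SVP. How far have C2-C5 and S8-C9 come? In the calculation, the mean share of their change in bond order that the two forming bonds have made at the transition state of the difluoromethyl member, 14%, is smaller than that at the transition state of the methyl member, 20%. As a description of both, the transition state is early in both members.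

The group stands on C2. The next thing to ask about is the charge on that atom. In the computed structures, the charge on C2 at the transition state of the methyl member, 0.13 e, is more positive than that at the transition state of the difluoromethyl member, 0.05 e. And the atoms of the ring double bond, and the balance between the two new bonds? The two members are about the same in the charge on C5, the charge on C9 and the synchronicity, all at the transition state.

Where does the step end? As computed, the reaction energy in electronic energy between the separate, relaxed molecules of the two sides at ωB97M-V/def2-TZVP//B3LYP-D3(BJ)/def2-SVP in the gas phase for the difluoromethyl member, -55.3 kcal/mol, is lower than that for the methyl member, -45.9 kcal/mol. What do the energies from the geometry method say about the two barriers? A second set of computed energies has it that the barrier in electronic energy above the separated molecules at B3LYP-D3(BJ)/def2-SVP in the gas phase for the methyl member, -1.1 kcal/mol, is higher than that for the difluoromethyl member, -6.3 kcal/mol.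

One reacting atom remains: S8, the end of the chain that bonds to C9. There, the charge on S8 at the transition state of the methyl member, -0.05 e, is more negative than that at the transition state of the difluoromethyl member, -0.01 e. Does the barrier go along with the charge on S8?

In this pair the lower barrier in electronic energy above the separated molecules at ωB97M-V/def2-TZVP//B3LYP-D3(BJ)/def2-SVP in the gas phase goes with the less negative charge on S8 at the transition state.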